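`N[C:7](O)=[O:8].C[CH:6](C)C`

Take the ring of four reacting atoms at the saddle point, C6, H6, O8 and C7, in this step: `N[C:7](O)=[O:8].C[CH:6](C)C>>C[C:6](C)(C)[C:7](N)(O)[OH:8]`. In this step, as in every member of its class, a carbon-carbon bond forms, a hydrogen-oxygen bond forms, a carbon-hydrogen bond breaks and a carbon-oxygen double bond becomes a single bond; the members are steps that start from two molecules, all from a public data set and recomputed here. Membership goes by the changing bonds and by which of them share an atom, not by what else the molecules bear; the largest member has 10 non-hydrogen atoms. What are the two molecules here? On the left stands carbamic acid, and beside it isobutane. What does C7 carry? It is the carbonyl carbon of the acid: it holds O8 by a double bond, and its other two bonds go to an amino group and a hydroxyl group. And C6? It is the central carbon of isobutane, bonded to three methyl groups and to H6, the one hydrogen on that carbon. Which bonds change, and between which atoms? C6 and C7 are joined in the new bond C6-C7. C6-H6 breaks and H6-O8 forms: H6 is lost from C6 and is bound to O8. C7-O8 drops to a single bond. What do you find in the product, `C[C:6](C)(C)[C:7](N)(O)[OH:8]`? C6 now bears three methyl groups and C7, and C7 bears the amino group and two hydroxyl groups, one of them O8 with the former H6. The two barriers told here count from the separated molecules; in this class two molecules meet at the saddle point; all at B3LYP-D3(BJ)/def2-SVP, geometries and harmonic frequencies too, as ideal gases at 298.15 K and 1 atm each. To the electronic barrier are added the changes in zero-point energy and thermal enthalpy and the entropy term, which is minus the temperature times the change in entropy. For this step the calculation gives 79.1 kcal/mol in electronic energy and 87.8 kcal/mol in free energy: its correction is +8.7 kcal/mol. Taken alone the entropy term amounts to +11.9 kcal/mol; joining two freely moving molecules into one unit at the saddle point trades translation and rotation for vibration. Counted over 86 of the class's steps, the correction has a median of +9.3 kcal/mol; the middle four fifths reach from +7.4 kcal/mol to +10.7 kcal/mol; the step told here lies inside that range. A margin of 1.9 kcal/mol around the electronic barrier plus 9.3 kcal/mol took in at least four in five of these steps: keep it for a further step. On this step the rule predicts 88.4 kcal/mol, the calculation finds 87.8 kcal/mol, 0.6 kcal/mol away, inside the margin.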